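`Fc1cc(F)cc(C[C:4]#[CH:1])c1.C[BH:2]C`

Three bonds are at stake, C1-B2, C4-H2 and B2-H2, in the reaction as drawn: `Fc1cc(F)cc(C[C:4]#[CH:1])c1.C[BH:2]C>>C[B:2](C)/[CH:1]=[CH:4]/Cc1cc(F)cc(F)c1`. As drawn, from left to right, this step is a hydroboration of an alkyne by a free monomeric borane, boron and hydrogen adding to one side over four centres. On the left stand two molecules. The alkyne has its triple bond between C1 and C4; C1 is the terminal carbon and bears one hydrogen, and C4 bears a methylene group that links it to a benzene ring. That ring has two fluorine atoms, each meta to the methylene group. The other molecule is dimethylborane: B2 holds two methyl groups and H2, and has three bonds in all. On the right stands one molecule, an alkenylborane. C1-B2 is a new bond, joining the terminal carbon of the alkyne to boron. C4-H2 is a new bond too, and B2-H2 is lost, H2 passing from boron to C4. C1-C4, triple on the left, is a double bond on the right. C1 carries the dimethylboryl group beside its hydrogen, and C4 carries the former H2 beside the methylene group. Across C1-C4 the boron and H2 stand cis, and the boron and the methylene group stand trans. By reaction energy is meant the difference between the separate, relaxed molecules of the two sides; one set of geometries, optimised at B3LYP-D3(BJ)/def2-SVP, serves both levels; the energies are electronic, in the gas phase. This step's reaction energy reads -54.8 kcal/mol at B3LYP-D3(BJ)/def2-SVP and -50.7 kcal/mol at B3LYP-D3(BJ)/def2-TZVP: a shift of +4.1 kcal/mol. For this class (155 counted steps), the median shift is +4.6 kcal/mol and eight of ten fall between +4.1 kcal/mol and +5.4 kcal/mol; among those counted, this step lies at the lower end of that span. For a further step in this class, its reaction energy at B3LYP-D3(BJ)/def2-SVP plus 4.6 kcal/mol stands for the one at B3LYP-D3(BJ)/def2-TZVP; 0.8 kcal/mol is the margin, as far as that span reaches from the median; it is the shift's spread that the margin measures: how near either level comes to the true value is another matter. For this step the rule yields -54.8 kcal/mol plus 4.6 kcal/mol, that is -50.2 kcal/mol; the calculation at B3LYP-D3(BJ)/def2-TZVP has -50.7 kcal/mol; the difference, 0.5 kcal/mol, is inside the margin; if the 4.6 kcal/mol is left out, the gap comes to 4.1 kcal/mol.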